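`[H]/N=[CH:9]/[O:8][CH:7]1[CH2:5][C:6]1(C)[NH2:3]`

The ring in which the bonds change holds six atoms at the saddle point, N3, C9, O8, C7, C5 and C6, and the step it belongs to is `[H]/N=[CH:9]/[O:8][CH:7]1[CH2:5][C:6]1(C)[NH2:3]>>C[C:6](=[CH2:5])[CH:7]=[O:8].[H]/N=[CH:9]/[NH2:3]`. In the reactant `[H]/N=[CH:9]/[O:8][CH:7]1[CH2:5][C:6]1(C)[NH2:3]` a three-membered carbon ring joins C5, C6 and C7. C7 carries O8, and O8 is joined to C9, the carbon of the imine unit. C6 carries a methyl group and the amino nitrogen N3. N3-C9 forms and O8-C9 breaks. C9 thereby exchanges oxygen for nitrogen and departs as `[H]/N=[CH:9]/[NH2:3]`. C7-C5 and C6-N3 break in the same step. C7-O8 rises to a double bond and C6-C5 rises to a double bond, which leaves `C=C(C)C=O` as the second product.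

The saddle point and the minima on both sides were optimised at B3LYP-D3(BJ)/def2-SVP in the gas phase. The energies at B3LYP/def2-SVP and at M06-2X/def2-TZVP are single points on those geometries. How high is the barrier for this reorganisation, and how far does the number differ from level to level? What follows is electronic energy at B3LYP-D3(BJ)/def2-SVP in the gas phase wherever nothing else is named, with each barrier counted from the minimum at the reactant end of the path.

The first shift concerns the dispersion term. At B3LYP-D3(BJ)/def2-SVP, in electronic energy, the D3(BJ) dispersion term lowers the barrier, counted from the minimum at the reactant end of the path, by 1.9 kcal/mol. A second shift belongs to the change of level. In electronic energy in the gas phase, the change from B3LYP-D3(BJ)/def2-SVP to M06-2X/def2-TZVP//B3LYP-D3(BJ)/def2-SVP raises the barrier, counted from the minimum at the reactant end of the path, by 5.2 kcal/mol.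

The barriers themselves come in the same order. The calculation assigns the step a 55.1 kcal/mol barrier in electronic energy above the minimum at the reactant end of the path at B3LYP-D3(BJ)/def2-SVP in the gas phase. Next comes a 57.0 kcal/mol barrier in electronic energy above the minimum at the reactant end of the path at B3LYP/def2-SVP//B3LYP-D3(BJ)/def2-SVP in the gas phase. The final entry is a 60.3 kcal/mol barrier in electronic energy above the minimum at the reactant end of the path at M06-2X/def2-TZVP//B3LYP-D3(BJ)/def2-SVP in the gas phase.

What separates the two ends of the path? The step has a -9.3 kcal/mol reaction energy in electronic energy between the minima at the two ends of the path at B3LYP-D3(BJ)/def2-SVP in the gas phase. Next comes a -8.4 kcal/mol reaction energy in electronic energy between the minima at the two ends of the path at B3LYP/def2-SVP//B3LYP-D3(BJ)/def2-SVP in the gas phase. The final entry is a -3.1 kcal/mol reaction energy in electronic energy between the minima at the two ends of the path at M06-2X/def2-TZVP//B3LYP-D3(BJ)/def2-SVP in the gas phase.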